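Student: How close can somebody get to the transition state of this migration from the drawn structures alone, and where does the calculation land?

Start with what the forecaster could see, and what not. It had two drawings. One was the reactant `[H]/N=[C:3](/[NH:7]C)[NH:9][C:6](=C)N`. The other was the product `[H]/N=C(\[NH-])[N@H+](C)C(=C)N`. It also had the list of bonds that change, and the level and medium to be used. It saw no energy, no length and no bond order from the calculation.

The drawings can be read by anyone. C3 is the central carbon, and it bears N9, N7 and an imino nitrogen. N9 carries a hydrogen and C6. C6 has a terminal methylene group and an amino group. N7 carries a hydrogen and a methyl group. In the step N7-C6 forms and N9-C6 breaks, so C6 moves from one nitrogen on C3 to the other. The reacting atoms N9, C3, N7 and C6 make a ring of four atoms at the transition state. In the product as drawn, N7 has four substituents and a formal positive charge, and N9 keeps one hydrogen and a formal negative charge.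

From there the forecaster reasoned toward a barrier. It reasoned that a four-membered arrangement would be costly, and that both partial bonds to the bridging carbon should be long. The forecaster argued that nothing assists the shift. It thought that separated charges without any surrounding medium should make the product high in energy. The forecaster pictured the methylene and amino groups on the migrating carbon as a help in carrying partial positive charge, which it thought would keep the barrier from going higher still. It therefore expected a very high barrier. For a step judged to be strongly uphill, the forecaster inferred that the transition state should look like the product, so it expected a late one. The new bond was expected to be the shorter of the two partial bonds.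

Now to the calculation, geometry before energy. The saddle point has a single imaginary frequency of 537i cm-1, and the path has a single stage. The migrating carbon is found between the two nitrogens with 1.72 Å for N7-C6 and 1.75 Å for N9-C6 at the transition state. For reference, the bond that breaks starts as N9-C6 at 1.41 Å at the reactant end of the path, and the bond that forms ends as N7-C6 at 1.47 Å at the product end of the path.

Lengths say where the atoms are; bond orders and charges say how far the electrons have moved. A word on definitions: charges are IAO charges and bond orders are Wiberg bond orders in the IAO basis, at B3LYP-D3(BJ)/def2-SVP. The calculation gives N7-C6 with a bond order of 0.62 at the transition state and N9-C6 with a bond order of 0.57. In terms of progress, N7-C6 has made 66% of its change in bond order, while N9-C6 has made 47% of its change in bond order. The two bonds from C3 into the ring respond too: the calculation gives N7-C3 with a bond order of 0.87 and N9-C3 with a bond order of 1.30. As for the charges, the calculation puts -0.35 e on N7 at the reactant end of the path and -0.36 e on N9. At the saddle point it puts -0.16 e on N7 at the transition state and -0.47 e on N9.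

Then the energies, and with them a convention: the level is ωB97M-V/def2-TZVP//B3LYP-D3(BJ)/def2-SVP in the gas phase and the energies are given in electronic energy, unless something else is named; a barrier is counted from the minimum at the reactant end of the path. The climb comes out as a barrier of 63.1 kcal/mol in electronic energy above the minimum at the reactant end of the path at ωB97M-V/def2-TZVP//B3LYP-D3(BJ)/def2-SVP in the gas phase. The step as a whole has a reaction energy of 28.0 kcal/mol in electronic energy between the minima at the two ends of the path at ωB97M-V/def2-TZVP//B3LYP-D3(BJ)/def2-SVP in the gas phase. As a check across methods, on this one geometry the barrier in electronic energy above the minimum at the reactant end of the path in the gas phase comes to 63.9 kcal/mol at B3LYP-D3(BJ)/def2-SVP, 64.7 kcal/mol at M06-2X/def2-TZVP and 63.1 kcal/mol at ωB97M-V/def2-TZVP.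

That leaves the comparison, item by item. On the height of the barrier: the blind forecast of 53.0 kcal/mol for the barrier in electronic energy above the minimum at the reactant end of the path at ωB97M-V/def2-TZVP//B3LYP-D3(BJ)/def2-SVP in the gas phase came out 10.1 kcal/mol too low. On the forming bond: the blind forecast of 1.82 Å for N7-C6 at the transition state came out 0.10 Å too long, which counts as a hit. On the breaking bond: the forecast of 2.00 Å for N9-C6 came out 0.25 Å too long. On the position of the saddle point along the path: the blind forecast that the transition state would be late does not hold: the transition state is central.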